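What happens to the atoms in this step, and how far along its path does the saddle point lie compared with other steps of its kind?

Two bonds have to break in `COC(=O)[C:4]1=[CH:7][C@@H:2]2[C@@H](CO)[C@H](C)[C@H:5]1[O:9][C:3]2=O>>COC(=O)[C:4]1=[CH:5][C@@H](C)[C@H](CO)[CH:2]=[CH:7]1.O=[C:3]=[O:9]`: C2-C3 and C5-O9. As drawn, from left to right, this step is a retro-Diels-Alder loss of carbon dioxide from the bicyclic adduct of a 2-pyrone and an alkene.

Start with the reactant, `COC(=O)[C:4]1=[CH:7][C@H:2]2[C:3](=O)[O:9][C@@H:5]1[C@@H](C)[C@@H]2CO`. Its core is a carbocycle of six members, spanned by a lactone bridge. Walk round the carbocycle from the carbon that holds the ester: C4, C7, C2, an unlabelled carbon with a hydroxymethyl group, an unlabelled carbon with a methyl group, C5, and back to C4. C4 and C7 share the one carbon-carbon double bond of the reactant. The bridge runs from C2 through the carbonyl carbon C3 and the ring oxygen O9 to C5. C2 and C5 are the two bridgeheads, and each of them bears one hydrogen.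

Now look at what sits on and beside the reacting atoms. C4 carries the methyl ester group, and C7 carries a hydrogen. The neighbour of C2 outside the bridge and the alkene bears the hydroxymethyl group, and the corresponding neighbour of C5 bears the methyl group. C3 carries its carbonyl oxygen in addition to O9.

Next, follow the electrons' bookkeeping through the drawn structures. C2-C3 and C5-O9 break, and C3 leaves with its two oxygens as carbon dioxide, `O=[C:3]=[O:9]`. O9-C3 rises to a double bond. The six carbons stay behind as one ring, `COC(=O)[C:4]1=[CH:5][C@@H](C)[C@H](CO)[CH:2]=[CH:7]1`. C2-C7 rises to a double bond, C4-C5 rises to a double bond, and C7-C4 drops to a single bond. The ring of the product therefore holds two carbon-carbon double bonds, linked through C7-C4. The ester group stays on C4, and C5 now carries a hydrogen as its one substituent. The methyl and hydroxymethyl groups stay on their carbons, which are the two saturated ring atoms of the product. No hydrogen moves, and no new bond joins atoms that start apart.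

At B3LYP-D3(BJ)/def2-SVP in the gas phase: electronic energies, counted from the minimum at the reactant end of the path; a bond's progress is the share made of its change in Wiberg bond order between the path's two ends. 30.2 kcal/mol up to the saddle point, -4.8 kcal/mol from end to end of the path. The saddle point has C2-C3 at 1.79 Å (bond order 0.58) and C5-O9 at 2.22 Å (bond order 0.25). There the two breaking bonds have come 55% of their way on the mean; in its class, 246 steps computed alike, the median is 54% and eight of ten lie between 53% and 55%: this step lies at the upper edge of that span, within a point of its end. Halved at the median of their reaction energies, -9.5 kcal/mol, these steps show a median of 54% at the saddle points of the more downhill half and of 54% in the other half: within a point of each other: in this class the two halves do not part; this step is of the less downhill half. Taken class by class, 167 classes computed alike: the classes' saddle points lie at a median of 26% in the third with the most downhill median reaction energies (-107.9 kcal/mol to -35.0 kcal/mol), 39% in the middle third, 51% in the third at the uphill end (-7.8 kcal/mol to +38.4 kcal/mol); this step's class, at -9.5 kcal/mol, belongs to the middle third; for related steps textbooks know this direction, the more downhill the earlier the saddle point, as the Hammond postulate. Over the steps of this step's class the bond in C2-C3's place is the further along at the saddle point in 0 of every 100, the one in C5-O9's place in 100; in 0 the two are level or no call can be made; in this step C5-O9 is the further along. Within one point of the median of this step's class: there lie eight of ten or more of its steps, and so much a next step of the class has to allow for.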